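What sits on and next to the reacting atoms in `[CH:2]#[N+:9][NH-:6].COC[CH:5]=[CH2:7]>>COC[C@H:5]1[CH:2]=[N:9][NH:6][CH2:7]1`? At one end of the chain C2, N9, N6 stands C2, which carries one hydrogen. At the other end stands N6, which also carries one hydrogen. The central atom N9 carries no hydrogen. In the alkene, C5 carries one hydrogen and a methoxymethyl group, whose ether oxygen stands one carbon away from C5. C7 is a methylene end with two hydrogens. The step drawn here, read from left to right, is a 1,3-dipolar cycloaddition of a nitrile imine to an alkene.

How do the two reactants look as drawn? In `[CH:2]#[N+:9][NH-:6]`, C2 is triply bonded to N9, N9 bears a formal positive charge and N6 a formal negative charge. In `COC[CH:5]=[CH2:7]`, C5 and C7 are joined by a double bond, and the molecule bears no formal charge.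

Which atoms become joined? Two bonds form. C2-C5 is a new bond from the carbon end of the nitrile imine to the alkene carbon that bears the methoxymethyl group. N6-C7 is a new bond from the nitrogen end to the methylene end.

Which drawn bonds lose order? C5-C7 drops to a single bond. C2-N9 goes from a triple bond to a double bond.

What shape do the reacting atoms take at the saddle point? C2, N9, N6, C7 and C5 form a ring of five atoms there.

What is new in `COC[C@H:5]1[CH:2]=[N:9][NH:6][CH2:7]1`? It has a neutral five-membered ring, and C5 is now a stereocentre bearing the methoxymethyl group.

Both barriers are electronic energies in the gas phase, counted from the separated molecules, on geometries from B3LYP-D3(BJ)/def2-SVP. The barrier of this step: 9.0 kcal/mol at B3LYP/def2-SVP; 3.6 kcal/mol at B3LYP-D3(BJ)/def2-SVP; the move, -5.4 kcal/mol. Over 173 steps of the class, computed alike, that change has a median of -6.6 kcal/mol; its middle eight tenths run from -7.9 kcal/mol to -5.7 kcal/mol: this step lies over the upper end of that span. Add the class's median to a barrier at B3LYP/def2-SVP: in eight of ten or more of these steps the sum lay within 1.3 kcal/mol of the barrier at B3LYP-D3(BJ)/def2-SVP; on a next step of the class allow for as much. For this step too the sum came within the allowance: 2.4 kcal/mol, 1.2 kcal/mol from its barrier at B3LYP-D3(BJ)/def2-SVP.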